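On the board we have the reactant side as drawn: a cyclobutene ring that carries an amino group on one saturated carbon and a ketene side chain on the saturated carbon beside it.

`NC1C=[CH:6][CH:8]1[CH:7]=[C:5]=O>>NC1C=[CH:6][C:5](=O)[CH:7]=[CH:8]1`

On the product side we draw a six-membered ring, a cyclohexadienone that keeps the amino group opposite the carbonyl group. One bond forms, C5-C6, and one bond breaks, C6-C8.

Reactant end of the path, transition state, product end: in that order, the labelled atoms' IAO charges, at B3LYP-D3(BJ)/def2-SVP, in e: C6 -0.15, -0.22, -0.19; C8 -0.11, 0.00, -0.12; C7 -0.37, -0.35, -0.19; C5 0.42, 0.36, 0.34.

C8 is the saturated ring carbon that holds the ketene chain; in the drawing its neighbours are the alkene carbon C6, the chain carbon C7 and the carbon that bears the amino group. For this atom, C8 is more positive at the transition state than at either end of the path: by 0.11 e than at the reactant end, by 0.12 e than at the product end.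

Bond by bond, the Wiberg order (IAO basis, at B3LYP-D3(BJ)/def2-SVP) at the reactant end of the path, the transition state, the product end: C5-C6 0.01, 0.54, 1.04; C6-C8 1.01, 0.49, 0.01; C7-C8 0.99, 1.23, 1.85; C5-C7 1.71, 1.42, 1.04.

The C6-C8 bond is the edge of the cyclobutene ring that joins the alkene carbon to the carbon holding the chain, and the reacting atoms form a ring of four atoms at the transition state. We read the vibration at that point: C6-C8 makes up 62% of the stretching of the two forming and breaking bonds in the transition state's imaginary mode (829i cm-1): the largest share.

Two of the changing bonds end at C8, the ring edge to C6 and the link to C7 of the ketene chain. The Wiberg orders of an atom's own changing bonds, summed at the reactant end of the path, then at the transition state, then at the product end: C8 (C6-C8 and C7-C8): 2.00, 1.72, 1.86, with its lowest value at the transition state.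

Where a labelled carbon or hydrogen atom with two or more changing bonds is more positive at the transition state than at either end of the path, the sum of these bonds' orders is lowest at the transition state, by 0.10 or more against both ends, in 84 of every 100 such atoms in the steps computed for this set as this one was, neither lowest nor highest by that much in 15, and highest in 1; C8 belongs to the 84 with the lowest sum at the transition state.

For the migration of the alkene carbon C6 from C8 to the ketene carbon C5, the calculation gives a barrier in electronic energy above the minimum at the reactant end of the path at ωB97M-V/def2-TZVP//B3LYP-D3(BJ)/def2-SVP in the gas phase that comes to 58.5 kcal/mol.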